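For the step `CCCc1cccc(-[n:7]2[n:1][n:5][c:4](C)[n:9]2)c1>>CCCc1cccc([N-:7][N+:9]#[C:4]C)c1.[N:1]#[N:5]`, what is the barrier in each of two kinds of calculation on one set of geometries, where does the step stand among its class, and what is to be allowed for on a next step of that class?

As drawn, from left to right, this step is a loss of dinitrogen from a 2,5-disubstituted tetrazole to a nitrile imine.

Two bonds have to break, C4-N5 and N7-N1, and none forms. Both stand in the five-membered ring of the reactant `CCCc1cccc(-[n:7]2[n:1][n:5][c:4](C)[n:9]2)c1`, which runs N7, N1, N5, C4, N9 and back to N7. C4 is the one carbon of this ring and bears a methyl group. N7 bears the phenyl ring, which carries a propyl chain meta to N7. N1, N5 and N9 bear no substituent, and the reactant is drawn with no formal charges. N1 and N5 are bonded to each other, and each holds one further ring bond: N1 to N7, N5 to C4. N9 is bonded to C4 and to N7, and both of these links remain in the product. No bond of the methyl group, the phenyl ring or the propyl chain changes, and the bond from N7 to the phenyl ring remains. Loss of C4-N5 and N7-N1 opens the ring and frees the pair N1 and N5 as the second product, `N#N`, with a triple bond drawn between them. What remains in `C[C:4]#[N+:9][N-:7]c1cccc(CCC)c1` is the open chain N7, N9, C4: C4-N9 is drawn as a triple bond, C4 now bears only N9 and the methyl group, N9 carries a formal positive charge, and N7 carries a formal negative charge beside its phenyl ring.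

Geometries from B3LYP-D3(BJ)/def2-SVP; on them electronic energies in the gas phase, barriers from the minimum at the reactant end of the path. This step's barrier is 39.5 kcal/mol at B3LYP-D3(BJ)/def2-SVP and 36.2 kcal/mol at B3LYP-D3(BJ)/def2-TZVP: it moves by -3.3 kcal/mol. Among the 55 steps of its class computed alike the median move is -3.4 kcal/mol; between -3.7 kcal/mol and -3.3 kcal/mol lie eight of ten: this step lies at the upper edge of that span. What to allow for on a next step of this class computed alike: 0.3 kcal/mol around the barrier at B3LYP-D3(BJ)/def2-SVP with the class's median added, as in eight of ten or more of these steps. For this step too the sum came within the allowance: 36.1 kcal/mol, 0.1 kcal/mol from its barrier at B3LYP-D3(BJ)/def2-TZVP; taken as it is, the barrier at B3LYP-D3(BJ)/def2-SVP misses that at B3LYP-D3(BJ)/def2-TZVP by 3.3 kcal/mol; this step is itself among the 55 steps counted.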